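Notes to self, starting with the groups around the reacting atoms in `[CH:2]#[N+:3][NH-:7].COC(=O)[CH:8]=[C:6](C)C>>COC(=O)[C@@H:8]1[NH:7][N:3]=[CH:2][C:6]1(C)C`: C8 carries the ester group and one hydrogen, and C6, its partner in the double bond, carries two methyl groups. So the two alkene carbons are drawn differently: C6 has no hydrogen at all, and C8 has the carbonyl carbon of the ester attached. The other partner, `[CH:2]#[N+:3][NH-:7]`, is a chain of three atoms. C2 bears one hydrogen and is triple-bonded to N3, N3 has a formal plus charge, and N7 bears one hydrogen and a formal minus charge. The two formal charges sit on neighbouring atoms, and the chain is neutral overall.

Which end of the chain meets which alkene carbon? The drawn product `COC(=O)[C@@H:8]1[NH:7][N:3]=[CH:2][C:6]1(C)C` answers that: C2 is joined to C6, and N7 is joined to C8. So the carbon end of the chain meets the carbon with the two methyl groups, and the nitrogen end meets the carbon with the ester group. Two bonds form in this step, C2-C6 and N7-C8. C6-C8 drops to a single bond. C2-N3 drops to a double bond. N3-N7 is drawn single on both sides, and the product has no formal charges left. Going round the drawn product, the ring has five atoms: C2, N3, N7, C8 and C6. C6 now has four carbon neighbours, namely two methyl carbons, C2 and C8. C8 has its hydrogen, its ester group, C6 and N7, and it is drawn as a stereocentre. At the saddle point the reacting atoms form a ring of five atoms, and the ester carbonyl group there is s-cis to the reacting C6-C8 double bond.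

Each number in a solvent rests on single points at the gas-phase geometries, in electronic energy at B3LYP-D3(BJ)/def2-SVP, and is set against the gas phase; the barrier is counted from the complex of the two partners; up to 0.5 kcal/mol counts as about the same.

In the calculation, the complex of the two partners reaches the saddle point over a barrier of 13.4 kcal/mol in the gas phase.

With the conductor-like model, acetonitrile lowers the barrier by 1.3 kcal/mol; toluene lowers it by 0.7 kcal/mol.

With SMD, acetonitrile lowers the barrier by 1.3 kcal/mol; toluene lowers it by 0.7 kcal/mol.

Which of the two continuum models is used, the conductor-like one or SMD, moves the barrier by no more than 0.5 kcal/mol for either solvent.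

The charges are IAO charges.

The labelled atoms are C2, N3 and N7 of the three-atom chain and C6 and C8 of the ester partner, where C2-C6 and N7-C8 form, C2-N3 drops to a double bond and C6-C8 drops to a single bond.

The labelled atoms bear 0.34 e less charge, whatever its sign, at the transition state than at the reactant end of the path.

Of every 100 steps computed alike whose labelled atoms bear over 0.10 e less charge, signs aside, at the transition state, acetonitrile in the conductor-like model lowers the barrier in 31, leaves it about the same in 35 and raises it in 34: this step is one of the 31 with the lower barrier; in SMD acetonitrile lowers this step's barrier.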